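`FC(F)(F)[C:6]#[N+:1][O-:4].COC[C:9]#[N:2]`

Which bonds change when this nitrile oxide meets this nitrile, and what does the calculation give for the barrier of the step?

A trifluoromethyl group sits on C6 of the nitrile oxide `FC(F)(F)[C:6]#[N+:1][O-:4]`, and a methoxymethyl group sits on C9 of the nitrile `COC[C:9]#[N:2]`; the step as drawn is `FC(F)(F)[C:6]#[N+:1][O-:4].COC[C:9]#[N:2]>>COC[c:9]1[o:4][n:1][c:6](C(F)(F)F)[n:2]1`. As drawn, from left to right, this step is a 1,3-dipolar cycloaddition of a nitrile oxide to a nitrile.

In the nitrile oxide, C6 is triply bonded to N1, and N1 is singly bonded to O4. The formal charges are plus on N1 and minus on O4. The one further neighbour of C6 is the carbon of the trifluoromethyl group, which bears three fluorine atoms. In the nitrile, C9 is triply bonded to N2, and N2 carries no further atom. The one further neighbour of C9 is a methylene carbon, and that carbon bears a methoxy group through its oxygen.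

The chain C6, N1, O4 has C6 and O4 as its ends, and these two ends add across the triple bond N2-C9. Two bonds form: C6-N2 joins the carbon end of the nitrile oxide to the nitrogen of the nitrile, and O4-C9 joins the oxygen end to the nitrile carbon. At the saddle point the reacting atoms C6, N1, O4, C9 and N2 form a ring of five atoms.

New in the product `COC[c:9]1[n:2][c:6](C(F)(F)F)[n:1][o:4]1` is a five-membered ring, closed by C6-N2 and O4-C9. C6 bears the trifluoromethyl group, C9 bears the methoxymethyl group, the formal charges are gone, and C6-N1 and N2-C9 stand as ring bonds.

Geometries from B3LYP-D3(BJ)/def2-SVP; on them electronic energies in the gas phase, barriers from the separated molecules. From B3LYP/def2-SVP to B3LYP-D3(BJ)/def2-SVP this step's barrier goes from 13.2 kcal/mol to 8.9 kcal/mol: by -4.3 kcal/mol. For that change the class's median is -4.9 kcal/mol over 56 steps computed alike; eight of ten lie between -5.7 kcal/mol and -4.2 kcal/mol; this step lies inside that span. The barrier at B3LYP/def2-SVP with the class's median added came within 0.8 kcal/mol of the barrier at B3LYP-D3(BJ)/def2-SVP in eight of ten or more of these steps: allow for as much on a next step of the class. For this step too the sum came within the allowance: 8.3 kcal/mol, 0.6 kcal/mol from its barrier at B3LYP-D3(BJ)/def2-SVP; taken as it is, the barrier at B3LYP/def2-SVP misses that at B3LYP-D3(BJ)/def2-SVP by 4.3 kcal/mol; this step is one of the 56 steps counted.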